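At the reactant end of the path stand two separate molecules. One is the ketene `O=[C:9]=[C:4](F)F`, the other the alkyne `N#CC[C:7]#[CH:2]`. The reaction as drawn runs `O=[C:9]=[C:4](F)F.N#CC[C:7]#[CH:2]>>N#CC[C:7]1=[CH:2][C:4](F)(F)[C:9]1=O`. As drawn, from left to right, this step is a [2+2] cycloaddition of a ketene with an alkyne to a cyclobutenone. In the ketene, C9 carries the oxygen atom and is doubly bonded to C4, and C4 bears both fluorine atoms. In the alkyne, C7 and C2 share the triple bond; C2 carries the terminal hydrogen atom, and C7 carries a methylene group that ends in the cyano group. The drawn product `N#CC[C:7]1=[CH:2][C:4](F)(F)[C:9]1=O` contains a four-membered ring with a carbonyl group and a ring double bond. Two bonds form, C4-C2 and C9-C7, and each joins a carbon atom of the ketene to a carbon atom of the alkyne. In the ring, C9 keeps its oxygen atom as the carbonyl group and C4 keeps both fluorine atoms, so the carbon bearing the fluorine atoms stands next to the carbonyl carbon. C4-C9 drops to a single bond. C7-C2 is drawn triple in the alkyne and double in the ring, where C2 keeps its hydrogen atom and C7 its side chain. The cyano group is drawn alike on both sides.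

Bond orders are Wiberg bond orders in the IAO basis and charges are IAO charges. Here the level is B3LYP-D3(BJ)/def2-SVP in the gas phase, energies are told in electronic energy and a barrier is measured from the complex of the two partners, save where something else is named. The atoms to follow are C4 with C2 as one pair and C9 with C7 as the other: the point at 2% of the stretch of the path in which the bonds change has an electronic energy at B3LYP-D3(BJ)/def2-SVP in the gas phase of 6.7 kcal/mol above the complex of the two partners, with 2.91 Å for C4-C2 (bond order 0.02), 2.38 Å for C9-C7 (0.10).

Where does the transition state lie on this path? The transition state is reached at 17% of the stretch of the path in which the bonds change. How high is that saddle point? The calculation gives a barrier that comes to 10.2 kcal/mol in electronic energy above the complex of the two partners at B3LYP-D3(BJ)/def2-SVP in the gas phase. Beside it stands a barrier that comes to 13.1 kcal/mol in electronic energy above the complex of the two partners at ωB97M-V/def2-TZVP//B3LYP-D3(BJ)/def2-SVP in the gas phase. Is this transition state early or late? Early or late is judged here by the bond orders: on average the two forming bonds have come 23% of their way at the transition state (early under 40%, late over 60%), which makes it early; the place on the way, in per cent of the stretch, is a second measure. Which of the two new bonds has come further there? At the transition state, C9-C7 is further along than C4-C2. Do the two bonds change together or one after the other? Along the path C4-C2 lags behind C9-C7. C9-C7 has made half of its change by 21% of the stretch of the path in which the bonds change, and C4-C2 has made half of its change by 63% of that stretch. The path runs in two stages through a single transition state, with no minimum between them.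

Attention then turns to C4-C2: the point at 75% of the stretch of the path in which the bonds change has an electronic energy at B3LYP-D3(BJ)/def2-SVP in the gas phase of 10.0 kcal/mol below the complex of the two partners, with 2.08 Å for C4-C2 (bond order 0.63), 1.51 Å for C9-C7 (0.90). The path goes on beyond the point at 75% of that stretch: the energy there is still 59.7 kcal/mol above the minimum at the product end of the path. The whole path has a -69.7 kcal/mol reaction energy in electronic energy between the minima at the two ends of the path at B3LYP-D3(BJ)/def2-SVP in the gas phase.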